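Groups on the reacting atoms, to start with. The reaction as drawn: `O=[C:3]([N:5]=[N+:7]=[N-:1])[c:6]1ccccc1C1CCCC1>>[N:1]#[N:7].O=[C:3]=[N:5][c:6]1ccccc1C1CCCC1`. The reactant `[N-:1]=[N+:7]=[N:5][C:3](=O)[c:6]1ccccc1C1CCCC1` is an acyl azide built on a benzene ring. C3 is the carbonyl carbon: it carries the carbonyl oxygen, N5 of the azide chain and the ring carbon C6, and it bears no hydrogen. The azide chain runs N5, N7, N1, with a formal plus charge on N7 and a formal minus charge on N1. C6 is a ring carbon with C3 as its substituent. On one side of C6 stands the ring carbon bearing a cyclopentyl group; the ring position on the other side carries hydrogen. The cyclopentyl group is therefore ortho to the acyl azide group, and none of its five ring carbons is labelled.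

The step drawn here, read from left to right, is a Curtius rearrangement.

Now the bonds, atom by atom. One molecule goes in and two come out: dinitrogen `[N:1]#[N:7]` and the isocyanate `O=[C:3]=[N:5][c:6]1ccccc1C1CCCC1`. The new bond is C6-N5: it forms between the ring carbon and the azide nitrogen attached to C3. Two bonds break. C6-C3 breaks, which takes the benzene ring off the carbonyl carbon. N5-N7 breaks, which frees the N7, N1 pair as dinitrogen. Two other bonds change order and stay bonds. C3-N5 rises to a double bond. N7-N1 is drawn double in the reactant and triple in the product.

Keeping count at each atom helps. C3 keeps the oxygen and N5, parts from C6, and ends with two neighbours, double-bonded to both. N5 keeps C3, trades N7 for C6, and still has two neighbours. C6 trades C3 for N5 and stays in the benzene ring. The formal charges on N7 and N1 are gone: both products are drawn neutral. The carbonyl oxygen stays on C3 throughout. The cyclopentyl group comes through unchanged, still on the ring carbon beside C6, and C6 now bears the nitrogen of the isocyanate group.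

Energies are electronic, at B3LYP-D3(BJ)/def2-SVP in the gas phase, counted from the minimum at the reactant end of the path; how far a bond has come means the share made of its change in Wiberg bond order between the path's two ends. The barrier comes to 36.2 kcal/mol, the reaction energy to -49.7 kcal/mol. The saddle point has C6-N5 at 2.13 Å (bond order 0.18), C6-C3 at 1.55 Å (bond order 0.81) and N5-N7 at 1.75 Å (bond order 0.53). At the saddle point the three forming and breaking bonds have come 34% of their way on the mean; its class, 165 steps computed alike, has a median of 35%, with eight of ten from 33% to 36%: this step lies at the lower edge of that span. Up to a reaction energy of -47.7 kcal/mol, their median, these steps make up the more downhill half, with saddle points at a median of 35%; the other half at 35%: in this class the two halves do not part clearly; this step is of the more downhill half. Three classes computed alike, in the order of their median reaction energies, each with that median and with the median of how far the bonds have come at its saddle points: this step's class, 165 steps: -47.7 kcal/mol, 35%; a transfer of two hydrogens from formic acid to a carbonyl group, drawn as one step, 66 steps: -17.7 kcal/mol, 42%; a [2+2] cycloreversion of a cyclobutanone to a ketene and an alkene, 32 steps: +22.7 kcal/mol, 52%. On the same geometries the more reliable ωB97M-V/def2-TZVP gives this step a barrier of 27.2 kcal/mol and a reaction energy of -58.0 kcal/mol. At ωB97M-V/def2-TZVP the median reaction energy for this step's class would be about -56 kcal/mol in place of -47.7 kcal/mol.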